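Let us write the step on the board: `O=[C:6]([N:2]=[N+:7]=[N-:3])[C:1]1(c2ccccc2F)CC1>>[N:3]#[N:7].O=[C:6]=[N:2][C:1]1(c2ccccc2F)CC1`. The forecaster thought of one kinetic event on seeing these structures: dinitrogen would leave while C1 passed from C6 to N2.

The step drawn here, read from left to right, is a Curtius rearrangement.

We read the labels off the drawing. C6 is the carbonyl carbon and N2 is the azide nitrogen bound to it. N7 is the middle nitrogen of that azide and N3 is its end nitrogen. The drawn molecule holds a cyclopropane ring and a phenyl ring with a fluorine next to its point of attachment. C1 belongs to the cyclopropane ring, carries the phenyl ring and is bound to C6. Two bonds break, C1-C6 and N2-N7, and one forms, C1-N2. C6-N2 rises to a double bond, N7-N3 rises to a triple bond, and N7 and N3 leave as dinitrogen.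

The forecaster reasoned that a cyclopropyl carbon should migrate readily. The forecaster reasoned that the ring bonds could share electron density with N2 as N2-N7 stretched. The aryl ring should add further stabilisation to a partly positive C1. The forecaster judged the remote fluorine to matter little. The forecaster concluded that the barrier should lie somewhat under that of a simple alkyl case. For the geometry, the forecaster reasoned that the loss of dinitrogen would be the driving motion, so N2-N7 should be clearly stretched. It pictured C1 in mid-passage, with C1-C6 elongated. The forecaster concluded that the transition state would be central, with neither reactant bonding nor product bonding dominant.

Now we turn to the calculation. Before any energy goes on the board, we fix the convention: unless something else is named, an energy here is an electronic energy at ωB97M-V/def2-TZVP on geometries from B3LYP-D3(BJ)/def2-SVP in the gas phase, and a barrier is counted from the reactant at its lowest located minimum. The height of the climb is our opening question. The calculation gives a barrier of 31.7 kcal/mol in electronic energy above the reactant at its lowest located minimum at ωB97M-V/def2-TZVP//B3LYP-D3(BJ)/def2-SVP in the gas phase. The blind forecast of 26.0 kcal/mol for the barrier in electronic energy above the reactant at its lowest located minimum at ωB97M-V/def2-TZVP//B3LYP-D3(BJ)/def2-SVP in the gas phase lies 5.7 kcal/mol under the calculated value. Between the two ends of the step we note a -49.5 kcal/mol reaction energy in electronic energy between the separate, relaxed molecules of the two sides at ωB97M-V/def2-TZVP//B3LYP-D3(BJ)/def2-SVP in the gas phase.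

Next comes the geometry, bond by bond. We begin with the old bond at the migrating carbon. The optimised structures take us from C1-C6 measuring 1.50 Å at the reactant end of the path to C1-C6 measuring 1.58 Å at the transition state. The forecast of 1.90 Å for C1-C6 is 0.32 Å longer than the calculated value. On the nitrogen side, we write down N2-N7 measuring 1.24 Å at the reactant end of the path and N2-N7 measuring 1.77 Å at the transition state. The forecast of 1.72 Å for N2-N7 is 0.05 Å shorter than the calculated value and counts as a hit. For the forming bond we have C1-N2 measuring 2.17 Å and C1-N2 measuring 1.43 Å at the product end of the path.

How far has each bond come? We need one more convention here: bond orders are Wiberg bond orders in the IAO basis and charges are IAO charges, at B3LYP-D3(BJ)/def2-SVP. The saddle point carries C1-N2 with a bond order of 0.16 at the transition state, C1-C6 with a bond order of 0.76 and N2-N7 with a bond order of 0.51. We can also follow the charge on N7, with 0.36 e on N7 at the reactant end of the path and 0.15 e on N7 at the transition state. Counted as progress, N2-N7 has made 65% of its change in bond order. On the carbon side, C1-C6 has made 23% of its change in bond order, and C1-N2 has made 15% of its change in bond order. As for the sequence, along the path the bonds change in one stage. Along the path N2-N7 changes before C1-N2, and along the path C1-C6 lags behind N2-N7. For the two bonds at the migrating carbon, along the path C1-C6 and C1-N2 change together. Averaging over the board, on average the three forming and breaking bonds stand at 34% of their change in bond order at the transition state.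

The blind forecast that the transition state would be central does not hold: the saddle point is early.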